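`CO[C:5](=[O:4])[C@H:3](C)[Si:9](C)(C)C`

Same in both reactions: C3 carries a methyl group, a hydrogen and the trimethylsilyl group through Si9, and C3 is bonded to the carbonyl carbon C5, which has O4 on it. The methoxy member as drawn: `CO[C:5](=[O:4])[C@H:3](C)[Si:9](C)(C)C>>CO/[C:5]([O:4][Si:9](C)(C)C)=[CH:3]\C`. The cyanomethyl member as drawn: `C[C@H:3]([C:5](CC#N)=[O:4])[Si:9](C)(C)C>>C/[CH:3]=[C:5](\CC#N)[O:4][Si:9](C)(C)C`. Reading the two drawings, Si9-O4 forms and Si9-C3 breaks, while C3-C5 rises to a double bond and C5-O4 drops to a single bond.

The one thing changed is the group on C5: a methoxy group in one reaction, a cyanomethyl group in the other. Nothing else differs between the two drawings except the handedness drawn at C3, which is arbitrary and does not affect the energies. C5 takes part in neither silicon bond. It sits between C3 and O4, the two atoms that Si9 moves between, and its bonds to both of them change order.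

Open questions for these notes: what does this swap do to the barrier? What goes on at C3 and O4 at the transition state? How evenly do the bonds change, and where does each step end?

Unless something else is named, an energy here is an electronic energy at ωB97M-V/def2-TZVP on geometries from B3LYP-D3(BJ)/def2-SVP in the gas phase, and a barrier is counted from the reactant at its lowest located minimum. On the barrier itself, from the cyanomethyl member to the methoxy member the barrier in electronic energy above the reactant at its lowest located minimum at ωB97M-V/def2-TZVP//B3LYP-D3(BJ)/def2-SVP in the gas phase goes up by 3.3 kcal/mol, from 31.9 kcal/mol to 35.2 kcal/mol.

Now to each member's transition state. Charges are IAO charges and bond orders are Wiberg bond orders in the IAO basis, at B3LYP-D3(BJ)/def2-SVP. In the calculation, the transition state is central in both members, and the two members are about the same in the mean share of their change in bond order that the two forming and breaking bonds have made and the charge on Si9, all at the transition state.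

Start with the two bonds to silicon, Si9-O4 and Si9-C3, in the methoxy member. How do they stand against each other there? Si9-C3 and Si9-O4 are about equally far along at the transition state of the methoxy member.

C3 is the atom that silicon leaves, and it is bonded directly to C5. At this atom, the charge on C3 at the transition state of the cyanomethyl member, -0.34 e, is more positive than that at the transition state of the methoxy member, -0.38 e. O4 is the atom that silicon reaches, also bonded directly to C5. Here the charge on O4 at the transition state of the methoxy member, -0.55 e, is more negative than that at the transition state of the cyanomethyl member, -0.52 e.

How evenly do the bond changes run in each member? The synchronicity at the transition state of the methoxy member, 0.97, is larger than that at the transition state of the cyanomethyl member, 0.89.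

Where does each step end? For the two ends, the reaction energy in electronic energy between the separate, relaxed molecules of the two sides at ωB97M-V/def2-TZVP//B3LYP-D3(BJ)/def2-SVP in the gas phase for the methoxy member, 5.3 kcal/mol, is higher than that for the cyanomethyl member, -11.0 kcal/mol.

Last check for my own use: the same two barriers from the method that gave the geometries, where the barrier in electronic energy above the reactant at its lowest located minimum at B3LYP-D3(BJ)/def2-SVP in the gas phase for the cyanomethyl member, 34.9 kcal/mol, is lower than that for the methoxy member, 38.6 kcal/mol.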